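Structures first: `O1c2ccc([C@@H]([C@H]3C(N(CCC3)C/C=C/c3ccccc3)=O)[OH:9])cc2OCC1.C1N(CCC1)c1cc[n+:4]([C:6](C(C)C)=O)cc1.O=C([O-:2])C(C)C>>c1cccc(c1)/C=C/CN1C(=O)[C@@H](CCC1)[C@@H]([O:9][C:6](C(C)C)=O)c1ccc2OCCOc2c1.C(C)(C(=O)[OH:2])C.c1(N2CCCC2)cc[n:4]cc1`. O9 is the hydroxyl oxygen of the substrate and carries H9. Its carbon also bears the aromatic ring with the fused dioxane, and that carbon is bonded to the ring carbon right beside the amide carbonyl. The amide ring is six-membered, and its nitrogen carries a chain with a carbon-carbon double bond and a phenyl ring. C6 is the carbonyl carbon of the isobutyryl group: it holds an isopropyl group and the carbonyl oxygen, and it is bonded to N4. N4 is the pyridinium nitrogen and carries the formal plus charge. The pyrrolidine ring stands para to N4. O2 belongs to the isobutyrate, which carries the formal minus charge.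

In kind, the step is an acyl transfer from an acyl pyridinium ion to an alcohol, with a carboxylate taking the proton. O9-C6 forms and H9-O2 forms; C6-N4 breaks and O9-H9 breaks.

Open questions for the transition state. How close is O9 to C6, and what has become of C6-N4? Where does H9 sit between O9 and O2?

The saddle point has O9-C6 at 1.94 Å at the saddle and a C6-N4 distance of 1.54 Å in the transition structure. Beside those stand an O9-C6 distance of 1.37 Å at the path's end and a C6-N4 distance of 1.47 Å at the reactant end. Now H9: the computed structure shows O9-H9 of length 1.29 Å at the saddle and an H9-O2 distance of 1.13 Å at the saddle. For comparison, take an O9-H9 distance of 1.00 Å at the reactant end and an H9-O2 distance of 0.98 Å at the product end.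

A note on terms: bond orders are Wiberg values, computed with GFN2-xTB. How far has each bond changed? On the forming side there is an O9-C6 bond order of 0.35 at the transition state and an H9-O2 bond order of 0.53. On the breaking side there is a C6-N4 bond order of 0.81 and an O9-H9 bond order of 0.30.

Now the climb: numbers mean gas-phase electronic energy, measured from the reactant-side minimum; at the reactant end the molecules form a single complex. Behind both energies and geometries stands OrbMol v2 (a neural network potential). The potential approximates ωB97M-V with def2-TZVPD. A small network taught on like steps at the potential's target DFT level corrected each electronic energy. How high is it? The calculation yields an 8.9 kcal/mol barrier. And the overall balance of the step? It comes out as a reaction energy of -14.5 kcal/mol from the first minimum to the last, the products staying together as one complex. A single conformer and arrangement of the partners was followed, and a lower one is not ruled out. Zero-point energy is not part of the electronic energies, and a hydrogen moves in this step. At the end of this path the pyridine has left the carbon; a shallow tetrahedral adduct on the way is not ruled out at the reference level.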